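Start with the ring of `O=C[C:9]1=[CH:7][C@@H:5](c2ccccc2)[S:8](=O)(=O)[CH2:2]1`, and with what hangs on it. It has five atoms, one sulfur and four carbons, and reading round it gives S8, C2, C9, C7, C5 and back to S8. S8 carries two oxygens, so the compound is a cyclic sulfone. C2 is a plain methylene with two hydrogens and nothing else on it. C5 carries one hydrogen and a phenyl group, and it is the ring's stereocentre. The two carbons on sulfur are therefore different: one bare, one benzylic. C9 and C7 are the two alkene carbons. C9 bears the formyl group and sits next to C2; C7 bears one hydrogen and sits next to C5. So each carbon on sulfur has an alkene carbon as its neighbour.

The reaction as drawn is `O=C[C:9]1=[CH:7][C@@H:5](c2ccccc2)[S:8](=O)(=O)[CH2:2]1>>O=C[C:9](/[CH:7]=[CH:5]\c1ccccc1)=[CH2:2].O=[S:8]=O`. One molecule gives two, and no partner comes in. The sulfur departs with both its oxygens as sulfur dioxide, `O=[S:8]=O`, and the four carbons stay behind as the open-chain diene `[CH2:2]=[C:9](C=O)/[CH:7]=[CH:5]\c1ccccc1`. C5-S8 breaks and C2-S8 breaks, so the ring opens on both sides of the sulfur in the same step. C5-C7 rises to a double bond and C9-C2 rises to a double bond, while C7-C9 drops to a single bond. No new link between atoms appears: the carbon chain still runs C2, C9, C7, C5, and the double bonds trade places along it. The formyl group stays on C9, which now carries a terminal methylene, and the phenyl group stays on C5. Nothing changes in the drawing at the formyl group or the phenyl ring. C5 is no longer a stereocentre, and the product as drawn has the phenyl group and C9 on the same side of the C5-C7 double bond. What does it cost to take the sulfur out of this ring?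

Energies are electronic, at B3LYP-D3(BJ)/def2-SVP; the barrier is counted from the minimum at the reactant end of the path; each number in a solvent rests on single points at the gas-phase geometries and is set against the gas phase; 0.5 kcal/mol or less counts as about the same. The calculation finds a barrier of 18.5 kcal/mol in the gas phase. With the conductor-like model, acetonitrile raises the barrier by 2.2 kcal/mol; toluene raises it by 1.3 kcal/mol. With SMD, acetonitrile raises the barrier by 2.3 kcal/mol; toluene raises it by 1.1 kcal/mol. For each solvent the two continuum models, the conductor-like one and SMD, give barriers within 0.5 kcal/mol of each other. The charges are IAO charges. The labelled atoms are the sulfur S8 and the four ring carbons C2, C9, C7 and C5, and the bonds that change at them are C5-S8 and C2-S8, which break, C5-C7 and C9-C2, which rise to double bonds, and C7-C9, which drops to a single bond. The labelled atoms bear 0.61 e less charge, whatever its sign, at the transition state than at the reactant end of the path. In every 100 steps computed alike whose labelled atoms bear over 0.10 e less charge, signs aside, at the transition state, acetonitrile in the conductor-like model lowers the barrier in 31, raises it in 34 and leaves it about the same in 35: this step belongs to the 34 with the higher barrier; in SMD acetonitrile raises this step's barrier. With the geometries unchanged, a better level, ωB97M-V/def2-TZVP, gives this step a gas-phase barrier of 34.1 kcal/mol.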